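The drawings already say a good deal. In `[CH2:8]=[CH:5]/[CH:4]=[CH:7]/C` a methyl group sits on C7, an end carbon of the diene, and in `[CH2:8]=[CH:5]/[CH:4]=[CH:7]/OC` a methoxy group sits on that same carbon. C8, the other end, is a methylene end. The partner in both reactions is `[CH2:1]=[C:3](Br)C=O`, where C3 bears the bromine and the aldehyde group and C1 is a bare methylene end. Two bonds form, C8-C3 and C7-C1, so the varied group stands directly on an atom that gains a bond. The transition state has a ring of six reacting atoms and is exo, with the aldehyde carbonyl group s-cis to the reacting C1-C3 double bond, in both reactions.

What should this one change do to the barrier? The forecaster reasoned that a methyl group would push charge into the diene mildly, and a methoxy group would do so much more strongly through its oxygen lone pair. The forecaster argued that the stronger donor would lift the diene's highest occupied orbital further. That should narrow the gap to the dienophile's acceptor orbital and should cut the barrier. A small penalty from conjugation in the methoxy diene should trim that advantage, but it should not erase it. The forecaster concluded that the methoxy member would have the lower barrier, and it guessed the size of the gap as well.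

Energies are given in electronic energy at ωB97M-V/def2-TZVP//B3LYP-D3(BJ)/def2-SVP in the gas phase, unless something else is named, and a barrier is counted from the separated molecules. The blind forecast that the methoxy member would have the lower barrier does not hold: the barrier in electronic energy above the separated molecules at ωB97M-V/def2-TZVP//B3LYP-D3(BJ)/def2-SVP in the gas phase for the methyl member, 16.6 kcal/mol, is lower than that for the methoxy member, 18.5 kcal/mol. On the size of the difference, the blind forecast of 2.0 kcal/mol for the gap by which the methoxy member would lie below the other, both barriers taken in electronic energy above the separated molecules at ωB97M-V/def2-TZVP//B3LYP-D3(BJ)/def2-SVP in the gas phase, came out 3.9 kcal/mol too large.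

What separates the two members in the calculation? The barrier in electronic energy above the separated molecules at ωB97M-V/def2-TZVP//B3LYP-D3(BJ)/def2-SVP in the gas phase of the methoxy member lies 1.9 kcal/mol above that of the methyl member.

Next come the two transition states, bond by bond. By bond order is meant the Wiberg bond order in the IAO basis, at B3LYP-D3(BJ)/def2-SVP. The question goes to C7-C1, the forming bond on the carbon that carries the group. The two members are about the same in the mean share of their change in bond order that the two forming bonds have made and the share of its change in bond order that C7-C1 has made, all at the transition state.

At the other end of the diene stands C8-C3. The share of its change in bond order that C8-C3 has made at the transition state of the methoxy member, 30%, is larger than that at the transition state of the methyl member, 23%. Within the methyl member, at the transition state of the methyl member, C7-C1 is further along than C8-C3.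

How evenly do the two forming bonds change? The synchronicity at the transition state of the methoxy member, 0.80, is larger than that at the transition state of the methyl member, 0.65. Along the path, the transition state is early in both members.

Each member closes to a six-membered ring with the bromine and the aldehyde group on C3 and its varied group on C7. The reaction energy in electronic energy between the separate, relaxed molecules of the two sides at ωB97M-V/def2-TZVP//B3LYP-D3(BJ)/def2-SVP in the gas phase for the methyl member, -47.7 kcal/mol, is lower than that for the methoxy member, -43.8 kcal/mol.

Last, the barrier in electronic energy above the separated molecules at B3LYP-D3(BJ)/def2-SVP in the gas phase for the methoxy member, 12.1 kcal/mol, is higher than that for the methyl member, 9.8 kcal/mol.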